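One drawing lay before the forecaster: `n1(nnnc1[C@@H](c1ccc(cc1)OC)[N:9]([C@@H](C(C)C)C(=O)O)CCC[CH2:1][Br:7])C1CCCCC1>>C([C@H]([N+:9]1([C@@H](c2n(nnn2)C2CCCCC2)c2ccc(cc2)OC)[CH2:1]CCC1)C(O)=O)(C)C.[Br-:7]`. The forecaster thought that a neutral amine giving an ammonium ion and a bromide ion would separate charge. It reasoned that nothing would shelter those ions, and that this should raise the barrier.

How high should that barrier be? The forecaster reasoned that the tetrazole and the acid group should weaken the lone pair on N9. It expected the groups around N9 to add to the barrier as well. Against these, the forecaster expected the forming ammonium centre to stabilise the departing bromide. It argued that a reaction inside one molecule should also avoid the cost of bringing two partners together. The forecaster concluded that these effects should balance at one definite height.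

What should the two changing bonds look like at the saddle point? The forecaster reasoned that separating charge should leave C1-Br7 strongly stretched there. It expected N9-C1 to be fairly short, and it thought that the groups on N9 should keep that bond slightly longer than in an open case.

What do the drawn structures fix? As drawn, the step is a cyclisation in which an amine displaces bromide from its own chain. In the reactant, C1 carries Br7 at the end of a chain of four carbons on N9. The product holds a five-membered ring of one nitrogen and four carbons, with a formal positive charge on that nitrogen, beside a bromide ion. N9-C1 forms and C1-Br7 breaks in the same step.

What stands behind the numbers? Behind energies and geometries stands OrbMol v2 (a neural network potential). Values are gas-phase electronic energy, counted from the path's first minimum, unless said otherwise.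

How high does the barrier lie? The calculation arrives at a barrier that comes to 31.5 kcal/mol. The blind forecast of 29.0 kcal/mol for the barrier proved 2.5 kcal/mol too low. Beside it stands a reaction energy that comes to -1.0 kcal/mol between the two end minima, the products staying together as an ion pair. One initial conformer lies behind the barrier.

What of the breaking bond? GFN2-xTB provided the bond orders, of Wiberg's kind. The reactant has C1-Br7 at 1.95 Å at the path's start. The saddle point has a C1-Br7 bond order of 0.50 at the transition state and a C1-Br7 distance of 2.56 Å at the saddle. The forecast of 2.60 Å for C1-Br7 proved 0.04 Å too long.

What of the forming bond? The saddle point shows an N9-C1 bond order of 0.37. The product has N9-C1 of length 1.54 Å at the path's end. The computed saddle point shows N9-C1 of length 1.99 Å in the transition structure. The forecast of 2.08 Å for N9-C1 ended up 0.09 Å too long. The potential was fitted to ωB97M-V in def2-TZVPD.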